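`C[C:4]1=[CH:6][CH:5]=[CH:1]C1.C[CH:8]=[O:3]>>C[C@@:4]12C[C@@H:1]([CH:5]=[CH:6]1)[C@H:8](C)[O:3]2`

`CO[C:4]1=[CH:6][CH:5]=[CH:1]C1.C[CH:8]=[O:3]>>CO[C@@:4]12C[C@@H:1]([CH:5]=[CH:6]1)[C@H:8](C)[O:3]2`

Read from left to right, both reactions drawn here are of one class: each is a hetero-Diels-Alder reaction of a diene with a heterodienophile.

The methyl member carries a methyl group on C4 of the diene, and the methoxy member carries a methoxy group on that atom; nothing else in the two drawings differs. Each diene is a cyclopentadiene: a five-membered carbon ring with double bonds at C6-C4 and C1-C5, a single bond at C5-C6, and one methylene carbon joining C1 and C4. The partner in both members is acetaldehyde, whose carbonyl carbon C8 bears a methyl group and a hydrogen and is double-bonded to O3. In both members C1-C8 forms and C4-O3 forms. C1-C5, C6-C4 and C8-O3 each drop to a single bond, and C5-C6 rises to a double bond. The drawing shows no bond breaking outright. The varied group thus stands directly on a reacting atom: C4 is the carbon that takes on O3. Each product is a bridged bicycle, a six-membered ring of C1, C5, C6, C4, O3 and C8, spanned across C1 and C4 by the old methylene carbon. In the methoxy product, C4 carries two oxygens.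

Both members' barriers are counted from the separated molecules; the geometries come from B3LYP-D3(BJ)/def2-SVP for both levels; no lower barrier is named where the two lie within 1.0 kcal/mol; the barriers are told in electronic energy, in the gas phase. Each member's transition state is the exo one; the endo paths are not compared here.

The methyl member's barrier stands at 23.2 kcal/mol and the methoxy member's at 20.2 kcal/mol at B3LYP/def2-SVP; the gap is 3.0 kcal/mol, and the lower barrier is the methoxy member's.

At B3LYP-D3(BJ)/def2-SVP, the methyl member has a barrier of 16.2 kcal/mol and the methoxy member one of 13.4 kcal/mol; between the two lies a gap of 2.8 kcal/mol, the methoxy member being the lower.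

Between B3LYP/def2-SVP and B3LYP-D3(BJ)/def2-SVP the two barriers move by -7.0 kcal/mol (the methyl member) and -6.8 kcal/mol (the methoxy member): the gap (the methoxy member's barrier less the methyl member's) goes from -3.0 kcal/mol to -2.8 kcal/mol and so moves by 0.2 kcal/mol.

Across 509 counted pairs of 516 reactions in this class, barriers move by 7.2 kcal/mol in the median, gaps by 0.3 kcal/mol, each taken without its sign; in eight of ten pairs the gap moves by 0.8 kcal/mol at most; counted over the 349 pairs whose gap is called at B3LYP/def2-SVP: the same order at B3LYP-D3(BJ)/def2-SVP in 322, the other order in 2, too close to call in 25; this pair is one of those counted.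

Turning to a further pair of the class, the gap at B3LYP-D3(BJ)/def2-SVP is usually found within 0.8 kcal/mol of the gap at B3LYP/def2-SVP; against a gap's 0.3 kcal/mol, a barrier's own median move is 7.2 kcal/mol: twice as much or more; what is counted is how the change of level carries through a pair, not the error of either level.

This pair's gap moves by 0.2 kcal/mol, within the 0.8 kcal/mol that eight of ten keep; and the order stands: the lower barrier is the methoxy member's at B3LYP/def2-SVP and at B3LYP-D3(BJ)/def2-SVP.

How often such an estimate holds was counted on some computed cases of the class; for further cases it may hold less often.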